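I start at the reactant end of the path, with the step as drawn: `Cc1ccc([CH2:7][S:1][S@@:2](C(C)C)=[O:6])cc1>>Cc1ccc([CH:7]=[S:1])cc1.CC(C)[S:2][OH:6]`. One molecule stands on the left and two on the right. I read the left side atom by atom. C7 carries the methyl-substituted benzene ring, H7 and S1. S1 is bonded to C7 and S2. S2 carries S1, O6 and an isopropyl group. O6 is bonded only to S2. On the right, C7 and S1 stay joined in one fragment. S2, O6 and H7 make the other fragment, with the isopropyl group still on S2.

Now I list what must change. H7-C7 breaks. S1-S2 breaks. H7-O6 forms. That makes two bonds that break and one that forms. H7 travels from C7 to O6. C7-S1 rises to a double bond. S2-O6 drops to a single bond. I trace the loop: H7, C7, S1, S2, O6, and back to H7. The reacting atoms form a ring of five atoms at the transition state. The step drawn here, read from left to right, is a syn elimination of a thiosulfinate over five centres, giving a thiocarbonyl compound and a sulfenic acid.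

I fix my terms for the bonds. By bond order is meant the Wiberg bond order in the IAO basis, by charge the IAO charge. I fix them for the energies too. The level is B3LYP-D3(BJ)/def2-SVP in the gas phase, the energies are given in electronic energy and a barrier is counted from the minimum at the reactant end of the path, unless something else is named.

Where does the transition state lie? The transition state is reached at 48% of the stretch of the path in which the bonds change. I commit to that place and look at H7, O6, C7, S1 and S2 there. At 48% of the stretch of the path in which the bonds change, the electronic energy at B3LYP-D3(BJ)/def2-SVP in the gas phase is 14.4 kcal/mol above the minimum at the reactant end of the path, with H7-O6 at 1.25 Å (bond order 0.44), H7-C7 at 1.36 Å (0.44), S1-S2 at 2.55 Å (0.44). How high is the barrier, then? In the calculation the climb comes out as a barrier of 14.4 kcal/mol above the minimum at the reactant end of the path, in electronic energy at B3LYP-D3(BJ)/def2-SVP in the gas phase. Beside it stands a barrier of 24.9 kcal/mol above the minimum at the reactant end of the path, in electronic energy at ωB97M-V/def2-TZVP//B3LYP-D3(BJ)/def2-SVP in the gas phase.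

Now the order of events. Do H7-C7 and H7-O6 change together or one after the other? Along the path H7-C7 and H7-O6 change together. How do these two bonds stand at the transition state? At the transition state, H7-C7 and H7-O6 are about equally far along. And S1-S2 against H7-O6 at the transition state? At the transition state, H7-O6 and S1-S2 are about equally far along. Is the transition state early, central or late? Early or late is judged here by the bond orders: on average the three forming and breaking bonds have come 51% of their way at the transition state (early under 40%, late over 60%), which makes it central; the place on the way, in per cent of the stretch, is a second measure. I write down the shape of the path as well. The path runs in one stage.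

Then I go past the transition state. The bonds to watch are H7-O6, H7-C7 and S1-S2. At 100% of the stretch of the path in which the bonds change, the electronic energy at B3LYP-D3(BJ)/def2-SVP in the gas phase is 4.5 kcal/mol above the minimum at the reactant end of the path, with H7-O6 at 0.99 Å (bond order 0.80), H7-C7 at 2.00 Å (0.06), S1-S2 at 2.87 Å (0.15). The calculation finds a reaction energy of 3.2 kcal/mol between the minima at the two ends of the path, in electronic energy at B3LYP-D3(BJ)/def2-SVP in the gas phase. Oxidised sulfur needs a larger basis than def2-SVP. B3LYP-D3(BJ)/def2-SVP puts this step's reaction energy too low: on the same geometries ωB97M-V/def2-TZVP gives +13.3 kcal/mol.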